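The forecaster had the drawing, the list of bonds that change, the level and the medium, and nothing from the calculation itself: no energy, no distance, no bond order. Here is that drawing, the way I would put it on a whiteboard: `FC(F)(F)[C@H:1]([C@H:5](c1ccccc1)[CH:9]=[CH2:6])[CH:4]=[CH2:3]>>FC(F)(F)/[CH:1]=[CH:4]/[CH2:3][CH2:6]/[CH:9]=[CH:5]/c1ccccc1`.

The step drawn here, read from left to right, is a Cope rearrangement.

Walk the atoms. C5 carries the phenyl group and a vinyl arm made of C9 and C6. C1 carries the trifluoromethyl group and a vinyl arm made of C4 and C3. C5-C1 breaks and C6-C3 forms, so the two vinyl ends join. C9-C5 and C1-C4 each rise to a double bond, while C6-C9 and C4-C3 each drop to a single bond. The product is an open chain with the phenyl group at one end, the trifluoromethyl group at the other, and two methylene carbons, C3 and C6, in the middle. The path in question runs through a ring of six reacting atoms in a boat: at the transition state they lie roughly as in the boat form of cyclohexane, and not as in its chair form.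

The forecaster reasoned that the eclipsed allyl halves of a boat would cost energy. The forecaster expected the phenyl group on C5 to stabilize the partial radical character that develops as C5-C1 stretches. That help should trim the barrier and give a looser transition state with both partial bonds long. The forecaster thought the trifluoromethyl group on C1 a weaker influence pulling the same way. From this the forecaster guessed a figure for the barrier and a length for each of the two bonds. The forecaster expected C6-C3 to be somewhat shorter than C5-C1 at the transition state. The forecaster reasoned that both bonds would be partly made or partly broken, and that the transition state would be central.

Now to the calculation, and to the height of the climb. What follows is enthalpy at ωB97M-V/def2-TZVP on geometries from B3LYP-D3(BJ)/def2-SVP in the gas phase, with each barrier counted from the reactant at its lowest located minimum, wherever nothing else is named. Over this path the calculation gives a 41.8 kcal/mol barrier above the reactant at its lowest located minimum, in enthalpy at ωB97M-V/def2-TZVP//B3LYP-D3(BJ)/def2-SVP in the gas phase. The blind forecast of 37.0 kcal/mol for the barrier in enthalpy above the reactant at its lowest located minimum at ωB97M-V/def2-TZVP//B3LYP-D3(BJ)/def2-SVP in the gas phase turned out 4.8 kcal/mol too low. For the step as a whole the computed figure is a reaction energy that comes to -4.1 kcal/mol between the reactant and the product, each at its lowest located minimum, in enthalpy at ωB97M-V/def2-TZVP//B3LYP-D3(BJ)/def2-SVP in the gas phase.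

Geometry comes next, and I start with the bond that breaks. The path begins this bond at a C5-C1 distance of 1.57 Å at the reactant end of the path. It then carries the bond to a C5-C1 distance of 2.34 Å at the transition state. The forecast of 2.32 Å for C5-C1 turned out 0.02 Å too short, which counts as a hit.

The bond that forms is the other one to check. In the finished chain the calculation has a C6-C3 distance of 1.55 Å at the product end of the path. Back along the path the same bond stands at a C6-C3 distance of 2.41 Å at the transition state. The forecast of 2.20 Å for C6-C3 turned out 0.21 Å too short. The guess that C6-C3 would be shorter than C5-C1 at the transition state did not hold: it is the longer of the two.

How far has each bond come at the top of the climb? By bond order is meant the Wiberg bond order in the IAO basis, by charge the IAO charge, at B3LYP-D3(BJ)/def2-SVP. On the carbon that bears the trifluoromethyl group the path has a charge of -0.14 e on C1 at the reactant end of the path and then a charge of -0.21 e on C1 at the transition state. On the carbon that bears the phenyl group it has a charge of -0.10 e on C5 at the reactant end of the path and then a charge of -0.10 e on C5 at the transition state. For the two main bonds the optimised structure has a C5-C1 bond order of 0.34 and a C6-C3 bond order of 0.27. Around the ring the calculation has a C9-C5 bond order of 1.36 and a C1-C4 bond order of 1.40. Alongside these stand a C6-C9 bond order of 1.58 and a C4-C3 bond order of 1.56. C5-C1 stands at 64% of its change in bond order, and C6-C3 stands at 27% of its change in bond order. C5-C1 is further along than C6-C3 at the transition state. The computed path shows a synchronicity of 0.60 at the transition state. The path has a single stage. The two forming and breaking bonds have made 45% of their change in bond order on average at the transition state. The blind forecast that the transition state would be central holds: this is a central transition state.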